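`[CH2:7]=[O+:5][O-:2].N#Cc1cccc(C[OH:8])c1`

C7-O8, O2-H8 and O8-H8 are the bonds to be made and broken in `[CH2:7]=[O+:5][O-:2].N#Cc1cccc(C[OH:8])c1>>N#Cc1cccc(C[O:8][CH2:7][O:5][OH:2])c1`. As drawn, from left to right, this step is an addition of the O-H bond of a single water or alcohol molecule across a carbonyl oxide, computed in the gas phase.

What stands on the left of the arrow? One molecule is the carbonyl oxide `[CH2:7]=[O+:5][O-:2]`, a chain of three heavy atoms, C7, O5 and O2, drawn with a formal positive charge on O5 and a formal negative charge on O2. C7 is a methylene end, with no substituent beyond its two hydrogens. The other molecule is the alcohol `N#Cc1cccc(C[OH:8])c1`, a benzene ring with a cyano group and, meta to it, a methylene group that carries the hydroxyl oxygen O8.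

What stands on the right? There is one molecule, `N#Cc1cccc(C[O:8][CH2:7][O:5][OH:2])c1`, a hydroperoxide with no formal charges. Its O8 is now an ether oxygen, between the benzylic methylene group and C7.

Which bonds are new on the product side? C7-O8 forms, between the alcohol oxygen and the methylene end of the carbonyl oxide. O2-H8 forms at the terminal oxygen, the atom drawn with the formal negative charge on the left.

Which bonds are gone? O8-H8 breaks, and the alcohol loses its hydroxyl hydrogen. C7-O5 drops to a single bond.

Everything here is at B3LYP-D3(BJ)/def2-SVP in the gas phase, the geometries and harmonic frequencies too; in this class two molecules become one; both reaction energies are taken between the separate, relaxed molecules of the two sides, the reactant side's energy being taken off the product side's; free energies are for ideal gases at 298.15 K, each species at 1 atm. The electronic reaction energy of this step, -55.0 kcal/mol, becomes -39.7 kcal/mol in free energy: the correction amounts to +15.3 kcal/mol. Two molecules end as one, so free motion has turned into vibration: the entropy term alone comes to +12.3 kcal/mol; the rest of the correction, +3.0 kcal/mol, is zero-point energy and thermal enthalpy. Taking every class together, over 22,021 computed steps in which two molecules become one, none larger than 28 non-hydrogen atoms, the median correction is +18.1 kcal/mol, four in five from +16.1 kcal/mol to +19.7 kcal/mol; where no class is known, add 18.1 kcal/mol to the electronic reaction energy and keep a margin of 2.0 kcal/mol. That count is mostly of cycloadditions, though, and a whole class of any kind can lie outside its margin, often at about 15 kcal/mol. Set apart as this class, 95 counted steps show a median correction of +15.4 kcal/mol, with +13.6 kcal/mol to +16.6 kcal/mol for four in five; the step told here stands inside that range. On a further step of the class the estimate of the reaction energy in free energy is its electronic reaction energy plus 15.4 kcal/mol, give or take 1.8 kcal/mol (how far that range reaches from its median); the margins told here describe the correction's spread, not the reaction energy's accuracy. The coarser rule, worked on this step, gives -36.9 kcal/mol where the calculation has -39.7 kcal/mol: 2.8 kcal/mol apart, outside the coarser rule's margin of 2.0 kcal/mol. The class's rule yields -55.0 kcal/mol plus 15.4 kcal/mol, that is -39.6 kcal/mol, and leaves 0.1 kcal/mol to the computed -39.7 kcal/mol: inside the class's margin of 1.8 kcal/mol; the nearer estimate is the class's.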